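`[CH:1]#[N+:8][S-:9].C/[CH:3]=[N:5]/c1ccccc1>>C[C@H:3]1[S:9][N:8]=[CH:1][N:5]1c1ccccc1`

`C[C:1]#[N+:8][S-:9].C/[CH:3]=[N:5]/c1ccccc1>>C[C:1]1=[N:8][S:9][C@@H:3](C)[N:5]1c1ccccc1`

The two reactions shown share their class: either one, taken from left to right as drawn, is a 1,3-dipolar cycloaddition of a nitrile sulfide to an imine.

The hydrogen member and the methyl member share one imine on the left-hand side: C3 double-bonded to N5, with a methyl group on C3 and a phenyl ring on N5. Its partner on that side is a nitrile sulfide, a chain of C1, N8 and S9, with a triple bond between C1 and N8, a positive charge on N8 and a negative charge on S9. The right-hand side of each reaction is one neutral molecule with a five-membered ring. Its ring atoms, in order, are C1, N8, S9, C3 and N5. Two bonds form in both reactions: C1-N5 and S9-C3. No bond is lost outright. C1-N8 drops from a triple to a double bond, N5-C3 drops to a single bond, and the charges on N8 and S9 are gone. The one group that differs sits on C1. In the hydrogen member C1 carries a hydrogen atom, in the methyl member a methyl group, and it keeps that group on the right-hand side. That puts the group directly on an atom whose bonds change.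

One definition serves both members: right-hand side less left-hand side, taken between the separate, relaxed molecules of the two sides; the four numbers rest on the structures optimised at B3LYP-D3(BJ)/def2-SVP, on which the harmonic frequencies are computed at the same level; the reaction energies compared come from the single level B3LYP-D3(BJ)/def2-SVP, for the gas phase; lower means further towards the negative; at 1.0 kcal/mol or less apart, two reaction energies are too close to call; in the free energies the temperature is 298.15 K and each molecule is an ideal gas at 1 atm; a product that is one molecule has less free motion than the two reactants had, and only the free energy counts that loss of entropy.

The hydrogen member has a reaction energy of -44.6 kcal/mol in electronic energy, the methyl member one of -39.4 kcal/mol: the hydrogen member is lower in reaction energy by 5.2 kcal/mol.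

In free energy, -27.8 kcal/mol is computed as the reaction energy of the hydrogen member, -23.8 kcal/mol as that of the methyl member; the hydrogen member's reaction energy is the lower of the two, by 4.0 kcal/mol.

On paper, the methyl member's reaction forwards and the hydrogen member's backwards add up to an exchange, whose energy is the methyl member's reaction energy less the hydrogen member's.

As the kind of energy changes, the hydrogen member's reaction energy shifts by +16.8 kcal/mol, the methyl member's by +15.6 kcal/mol; the difference reads +5.2 kcal/mol in electronic energy and +4.0 kcal/mol in free energy and so changes by 1.2 kcal/mol.

The count for this class covers 67 pairs built from 56 reactions: one reaction energy shifts by 17.4 kcal/mol and a pair's difference by 0.6 kcal/mol (median sizes); in eight pairs out of ten the difference changes by 2.0 kcal/mol at most; a lower member is named in electronic energy in 51 pairs; in free energy that member stays lower in 47, gives way in none, and the call is too close in 4; this pair is part of that count.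

For a pair of the class that was not counted, estimate the difference in free energy by the one in electronic energy; eight times out of ten the two lie within 2.0 kcal/mol; the lower member stays the lower in 47 of 51 pairs that can be ranked; one reaction energy alone shifts by 17.4 kcal/mol in the median, at least double the 0.6 kcal/mol of a difference; agreement between the two settings is counted; the accuracy of the harmonic treatment is a separate matter.

For this pair the rule is off by 1.2 kcal/mol, a miss within the 2.0 kcal/mol that covers eight pairs in ten; the hydrogen member stays the lower member, in electronic energy and in free energy.

How often such an estimate holds was counted on some computed cases of the class; for further cases it may hold less often.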